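`C[C:6](=[CH2:4])/[CH:7]=[CH:3]/Cl.O=C[CH:1]=[CH2:8]`

On first seeing the two structures, the forecaster thought of a ring closure in which the two partners would suit each other electronically. Follow that reasoning with me before any number comes in.

The forecaster reasoned that the methyl group and the chlorine would both feed electron density into the four-carbon unit. It reasoned that the aldehyde group would draw density out of the other molecule's double bond. Which carbon would reach out the soonest? The forecaster argued that the methyl group on C6 should push density onto its neighbour C4, and that the chlorine on C3 should push density toward that same far end. On the other molecule, the forecaster pictured C8 as the carbon most ready to accept density. The forecaster concluded that C4-C8 should be the shorter contact at the saddle point. The link C3-C1 was expected to stay long, and the forecaster thought both of its ends would be poorly disposed to bond. For the barrier the forecaster assumed a middling value for this kind of addition, and it thought the substituents on the four-carbon unit would bring it down somewhat. With the ring only partly closed, the transition state was expected to be early.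

Now the names, so that you can follow the calculation: partner A is `[CH2:4]=[C:6](C)/[CH:7]=[CH:3]/Cl`, which bears C3, C4, C6 and C7, and partner B is `[CH2:8]=[CH:1]C=O`, which bears C1 and C8. As drawn, C4-C8 forms and C3-C1 forms, and a six-membered ring results.

How close have the carbons come at the saddle point? The optimised structure has C4-C8 measuring 2.04 Å at the transition state. On that distance, the forecast of 2.10 Å for C4-C8 was 0.06 Å too long, which counts as a hit. The other contact appears as C3-C1 measuring 2.64 Å. The forecast of 2.58 Å for C3-C1 was 0.06 Å too short, which counts as a hit. For scale, the finished ring has C4-C8 measuring 1.53 Å at the product end of the path and C3-C1 measuring 1.53 Å.

Lengths are one measure; bond orders are another. A word on definitions: charges are IAO charges and bond orders are Wiberg bond orders in the IAO basis, at B3LYP-D3(BJ)/def2-SVP. Computed in this way, C4-C8 has made 47% of its change in bond order at the transition state, and C3-C1 has made 17% of its change in bond order. You can also ask about electrons passing between the molecules: partner A has given up 0.15 e of charge at the transition state.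

What does it cost to reach this point? You need the convention here: the level is ωB97M-V/def2-TZVP//B3LYP-D3(BJ)/def2-SVP in the gas phase and the energies are given in electronic energy, unless something else is named; a barrier is counted from the separated molecules. The geometry's own method yields a 7.4 kcal/mol barrier in electronic energy above the separated molecules at B3LYP-D3(BJ)/def2-SVP in the gas phase. Split into parts, it takes 17.0 kcal/mol of electronic energy to distort partner A into its transition-state shape at B3LYP-D3(BJ)/def2-SVP in the gas phase. The other molecule needs 10.7 kcal/mol of electronic energy to distort partner B into its transition-state shape at B3LYP-D3(BJ)/def2-SVP in the gas phase. Against these stands an electronic interaction energy of -20.2 kcal/mol between the two distorted partners at the transition state at B3LYP-D3(BJ)/def2-SVP in the gas phase. At the reference method the calculation finds a 15.6 kcal/mol barrier in electronic energy above the separated molecules at ωB97M-V/def2-TZVP//B3LYP-D3(BJ)/def2-SVP in the gas phase. As to this height, the blind forecast of 17.0 kcal/mol for the barrier in electronic energy above the separated molecules at ωB97M-V/def2-TZVP//B3LYP-D3(BJ)/def2-SVP in the gas phase was 1.4 kcal/mol too high, which counts as a hit.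

One question remains: where along the way does the saddle point lie? In bond order, on average the two forming bonds stand at 32% of their change in bond order at the transition state. The blind forecast that the transition state would be early holds: the saddle point is early.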